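Notes to self on the addition of `[H]/N=C\ON` across the double bond of `C=C(C)N`, labelled as `C[C:7](N)=[CH2:3].[H]/N=[CH:1]\ON>>[H]/N=[C:1](/ON)[CH2:3][CH:7](C)N`.

Start with what sits where. In `C[C:7](N)=[CH2:3]`, C3 is the unsubstituted methylene end of the alkene, and C7 is the other alkene carbon, carrying a methyl group and an amino group. In `[H]/N=[CH:1]\ON`, C1 is the imine carbon: doubly bonded to a nitrogen that bears one hydrogen, singly bonded to an oxygen that carries an amino group, and holding the hydrogen H1. In the product `[H]/N=[C:1](/ON)[CH2:3][CH:7](C)N`, C1 keeps its imine nitrogen and its oxygen substituent but is now attached to C3, and H1 has ended up on C7, next to the methyl and amino groups.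

Bookkeeping of the bonds: C3-C1 forms, C7-H1 forms, C1-H1 breaks, and C7-C3 drops to a single bond. The reacting atoms C1, C3, C7 and H1 form a ring of four atoms at the transition state.

Questions to carry along the path. Do the carbon-carbon bond and the hydrogen transfer change at once or one after the other? Where on the path does the transition state lie? How high is the barrier?

Conventions, so I do not mix things up when I come back to this: by bond order is meant the Wiberg bond order in the IAO basis, by charge the IAO charge. Also, the level is B3LYP-D3(BJ)/def2-SVP in the gas phase and the energies are given in electronic energy, unless something else is named; a barrier is counted from the complex of the two partners.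

The thing to look at on the way up is the C3 to C1 distance set against the position of H1, meaning whether H1 still belongs to C1. In the calculation, 26% into the stretch of the path in which the bonds change, the electronic energy at B3LYP-D3(BJ)/def2-SVP in the gas phase stands at 38.5 kcal/mol above the complex of the two partners; C7-H1 is 2.48 Å long (bond order 0.00), C3-C1 is 1.87 Å long (0.48), C1-H1 is 1.10 Å long (0.92).

That leads straight to the question of sequence. As for the carbon-carbon bond and the new bond to hydrogen, along the path C7-H1 lags behind C3-C1. For the bond that has to be given up, along the path C3-C1 changes before C1-H1. And for the two bonds to H1, along the path C1-H1 and C7-H1 change together.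

Next thing to watch is H1 itself: how long C1-H1 has become, how close H1 has come to C7, and what the C3 to C1 distance is at that stage. The top of the profile is the place to check this, and the transition state comes at 75% of the stretch of the path in which the bonds change. There, 75% into the stretch of the path in which the bonds change, the electronic energy at B3LYP-D3(BJ)/def2-SVP in the gas phase stands at 59.9 kcal/mol above the complex of the two partners; C7-H1 is 1.82 Å long (bond order 0.19), C3-C1 is 1.54 Å long (0.93), C1-H1 is 1.26 Å long (0.64).

Is there any resting place between the carbon-carbon bond and the hydrogen shift? According to the computed profile, the path runs in one stage.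

Last, the height of the climb, given twice for later reference. The path's own top corresponds to a barrier in electronic energy above the complex of the two partners at B3LYP-D3(BJ)/def2-SVP in the gas phase that comes to 59.9 kcal/mol. A single-point energy on the same geometries yields a barrier in electronic energy above the complex of the two partners at ωB97M-V/def2-TZVP//B3LYP-D3(BJ)/def2-SVP in the gas phase that comes to 62.3 kcal/mol.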